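Here is the problem as it is set. Take the step `[CH2:7]=[CH2:3].C[CH2:2][CH2:8]N>>[CH3:3][CH3:7].C/[CH:2]=[CH:8]/N`, in which propylamine hands two hydrogen atoms to ethene. How high is the barrier, and what kind of transition state does the step have? For the convention, energies are given in electronic energy at B3LYP-D3/TZVP in the gas phase, unless something else is named, and a barrier is counted from the separate reactants, each as the data set optimised it on its own. The energies are the RGD1 data set's own, at B3LYP-D3/TZVP; the set assigned the saddle point to this reaction with a trained classifier and reports no path followed from it at a DFT level; bond orders and charges are ours, at B3LYP-D3(BJ)/def2-SVP on the data set's geometries.

Now the solution, and you begin with the drawings alone. What does each molecule bring? The first reactant, `[CH2:7]=[CH2:3]`, is two methylene groups joined by a double bond, C3 and C7. The second, `C[CH2:2][CH2:8]N`, is a saturated chain in which C8 bears the amino group and H8, while its neighbour C2 bears the methyl group and H2.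

Which bonds must change? C8-H8 breaks and C2-H2 breaks. C3-H8 forms and C7-H2 forms. C8-C2 rises to a double bond, and C3-C7 drops to a single bond. You are left with `CC` and `C/C=C/N` as products.

What shape does that give the saddle point? Count the reacting atoms round: C2, H2, C7, C3, H8, C8, and back to C2. That is a ring of six atoms, with a hydrogen bridging on each of two sides.

How high would you put the barrier with no computer at hand? The forecaster reasoned that such a double transfer should be costly, since both hydrogens would have to be partly detached at once in a cyclic arrangement. It thought that the nitrogen lone pair next to C8 would weaken the bond to H8, so the barrier was expected to be somewhat eased compared with a plain alkane. The calculation gives a barrier of 45.2 kcal/mol in electronic energy at B3LYP-D3/TZVP in the gas phase (above the separate reactants, each as the data set optimised it on its own). On the height, the blind forecast of 46.0 kcal/mol for the barrier in electronic energy at B3LYP-D3/TZVP in the gas phase (above the separate reactants, each as the data set optimised it on its own) came out 0.8 kcal/mol too high, which counts as a hit.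

How stretched are the two breaking bonds? The forecaster argued that H8 should be hydridic and should be stretched beyond the point that H2 would reach. It expected H2 to hold back on C2, so the two breaking bonds were expected to be clearly unequal. The calculated saddle point has C8-H8 at 1.39 Å at the transition state and C2-H2 at 1.33 Å. On the bond at the amino carbon, the forecast of 1.52 Å for C8-H8 came out 0.13 Å too long, which counts as a hit. On its neighbour, the forecast of 1.38 Å for C2-H2 came out 0.05 Å too long, which counts as a hit. The two new contacts complete the ring, with C3-H8 at 1.35 Å and C7-H2 at 1.41 Å.

How much of each change is done at the saddle point? You need a measure for that: the bond orders are of Wiberg's kind, in the IAO basis and the charges are IAO charges, at B3LYP-D3(BJ)/def2-SVP on the data set's geometries. For the breaking pair, C8-H8 has made 53% of its change in bond order at the transition state, and C2-H2 has made 47% of its change in bond order. For the forming pair, C3-H8 has made 52% of its change in bond order, and C7-H2 has made 46% of its change in bond order. Over the four, on average the four forming and breaking bonds stand at 49% of their change in bond order. The two carbon-carbon bonds of the ring show a C8-C2 bond order of 1.29 and a C3-C7 bond order of 1.35. What kind of transition state is it, then? By the calculation, this is a central transition state.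

Where do the two sides stand in energy? The calculation gives a reaction energy of -9.6 kcal/mol in electronic energy at B3LYP-D3/TZVP in the gas phase (between the molecules of the two sides, each as the data set optimised it on its own). For the way back it gives a reverse barrier of 54.8 kcal/mol in electronic energy at B3LYP-D3/TZVP in the gas phase (above the separate products, each as the data set optimised it on its own).

In short: a barrier of 45.2 kcal/mol in electronic energy at B3LYP-D3/TZVP in the gas phase (above the separate reactants, each as the data set optimised it on its own); a central transition state.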